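Here is our step on the board, with the groups on the reacting atoms in view: `C1(CCC=C([C@@H]1CCC(/[CH:7]=[CH:4]/c1ccc(CO)o1)=O)C)(C)C.[CH:9]1=[CH:3]C[CH:8]=[CH:6]1>>C1=C(C)[C@H](CCC(=O)[C@@H:7]2[C@@H:4](c3oc(CO)cc3)[C@H:8]3[CH:6]=[CH:9][C@@H:3]2C3)C(C)(CC1)C`. C7 bears the ketone carbonyl, and behind that carbonyl a chain runs to a cyclohexene ring. C4 bears the furan ring, which carries a hydroxymethyl group. In the cyclopentadiene, C8 and C3 are the ends of the diene, C6 and C9 are its inner carbons, and a methylene group joins C8 to C3. Those ends bear only hydrogen.

What has to change? C4-C8 forms and C7-C3 forms. C7-C4, C8-C6 and C9-C3 each drop to a single bond, and C6-C9 becomes a double bond. The drawing shows a Diels-Alder reaction.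

What would one expect from the drawing? The forecaster was shown the drawings, the changing bonds, the method and what was asked, but no number. The forecaster reasoned that the cyclopentadiene would be a reactive diene. It thought the ketone would activate the double bond. It expected the furan ring to donate into the enone and to lose that conjugation at the transition state. The forecaster judged that the barrier should sit clearly above that of a simple vinyl ketone. For the geometry, the forecaster reasoned that the ketone would polarise the double bond and make C4 the electrophilic end. It expected C4-C8 to be the shorter forming bond and C7-C3 the longer one. It thought the furan ring should pull the two bonds closer together than in an unsubstituted enone. The neural network potential OrbMol v2 provided both geometries and energies. The potential approximates ωB97M-V with def2-TZVPD. A small network taught on related steps at the potential's target DFT level corrected geometries and energies alike.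

Let us turn to the forming bonds at the saddle point. The calculation yields a C4-C8 separation of 2.16 Å and C7-C3 at 2.28 Å at the saddle point. The guess of 2.15 Å for C4-C8 proved 0.01 Å too short. And for the bond at C3, the forecast of 2.38 Å for C7-C3 ended up 0.10 Å too long.

Now we ask how far each bond has changed. Charges and Wiberg bond orders are those of GFN2-xTB. The two new bonds show a bond order of 0.32 for C4-C8 in the transition structure and a bond order of 0.27 for C7-C3. The double bond of the substrate carries a bond order of 1.41 for C7-C4. Inside the diene we read a bond order of 1.45 for C8-C6, a bond order of 1.48 for C9-C3 and a bond order of 1.39 for C6-C9.

Which partner gives electrons? The cyclopentadiene has given up electron density at the transition state, and the substrate has taken up electron density at the saddle point.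

How high is the step? Gas-phase electronic energy is meant, measured from the complex of the two partners. We are looking at an 18.9 kcal/mol barrier. The blind forecast of 20.0 kcal/mol for the barrier lay 1.1 kcal/mol too high. A single arrangement and conformer of the partners was followed, and a lower one is not ruled out.

On the product side, the new ring bonds show a C4-C8 distance of 1.57 Å at the path's end and a C7-C3 distance of 1.57 Å in the path's last minimum. For the step as a whole we write down a reaction energy that comes to -21.2 kcal/mol from the first minimum to the last.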